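Bonds to make in `O=c1o[c:9](-c2ccccc2)[cH:7][cH:1][cH:8]1.OC[C:5]#[CH:4]>>O=C1O[C@:9]2(c3ccccc3)[CH:7]=[CH:1][C@H:8]1[CH:4]=[C:5]2CO`: C8-C4 and C9-C5. The step drawn here, read from left to right, is a Diels-Alder reaction of a 2-pyrone with an alkyne. No bond breaks outright; the other drawn changes are changes of bond order. The left side holds two molecules. The pyrone `O=c1[cH:8][cH:1][cH:7][c:9](-c2ccccc2)o1` is a six-membered ring of five carbons and one oxygen, with a carbonyl group in the ring and a phenyl substituent on it. The alkyne `[CH:4]#[C:5]CO` is propargyl alcohol, a chain of three carbons with a terminal triple bond. The right side holds one molecule, the bicyclic lactone `O=C1O[C@:9]2(c3ccccc3)[CH:7]=[CH:1][C@H:8]1[CH:4]=[C:5]2CO`, and every atom of the left side is in it. C8 and C9 are its bridgeheads, both drawn as stereocentres, and three two-atom bridges join them: the lactone unit, C7-C1 and C4-C5. The product has a new six-membered ring made of carbon alone, beside the lactone ring. With the pyrone drawn in alternating bonds, C7-C9 and C8-C1 are double bonds on the left; on the right, each drops to a single bond. C1-C7 rises to a double bond. C4-C5 drops from a triple bond to a double bond. At the reacting atoms, C9 carries the phenyl group and the ring oxygen, and C8 carries a hydrogen and the carbonyl carbon. On the alkyne, C4 carries a hydrogen and C5 the hydroxymethyl group. The new bonds pair the phenyl-bearing C9 with the hydroxymethyl-bearing C5, and C8 with the terminal C4. In this class two molecules become one; each reaction energy is the difference between the separate, relaxed molecules of the two sides: what the product side has, less what the reactant side has; the geometries, the harmonic frequencies and the energies all come from one level, B3LYP-D3(BJ)/def2-SVP in the gas phase; 298.15 K, every species an ideal gas at 1 atm. A correction of +18.6 kcal/mol leads from this step's reaction energy of -33.9 kcal/mol in electronic energy to -15.3 kcal/mol in free energy. +15.9 kcal/mol is the entropy term by itself: two freely moving molecules have become one, which trades translation and rotation for vibration; beside the entropy term stands +2.7 kcal/mol of zero-point energy and thermal enthalpy. Across all classes, over 22,021 computed steps in which two molecules become one (none larger than 28 non-hydrogen atoms), the corrections have their median at +18.1 kcal/mol; +16.1 kcal/mol to +19.7 kcal/mol holds four in five; where no class is known, add 18.1 kcal/mol to the electronic reaction energy and keep a margin of 2.0 kcal/mol. The margin is too narrow for some kinds of joining, though, whose correction is only about 15 kcal/mol. Within the class, over 389 counted steps, the correction has its median at +18.1 kcal/mol; +16.6 kcal/mol to +18.9 kcal/mol holds four of five; the step told here stands inside that range. The class's rule gives a further step's reaction energy in free energy as its electronic reaction energy plus 18.1 kcal/mol, give or take 1.5 kcal/mol (how far that range reaches from its median); neither margin says how accurate a reaction energy is at this level: each measures the spread of the correction. This step by the coarser rule: -15.8 kcal/mol, against -15.3 kcal/mol from the calculation, a gap of 0.5 kcal/mol, inside that rule's margin of 2.0 kcal/mol. With the class known, -33.9 kcal/mol plus 18.1 kcal/mol comes to -15.8 kcal/mol, which leaves 0.5 kcal/mol to the computed -15.3 kcal/mol, inside the class's margin of 1.5 kcal/mol; the two estimates are equally close.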